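Let me set down what the forecaster could see. It had the two drawn molecules, the list of bonds that change, the method and the medium. It had no energy, no length and no charge from the calculation.

I start where it started, with the structures. Partner A is `CC(C)(C)[S-:4]`, which bears S4, and partner B is `[Br:5][CH2:2]C1CC1`, which bears C2 and Br5. The sulfur of partner A carries the formal negative charge and is bonded to a tert-butyl carbon. In partner B the methylene carbon bears the bromine and is joined to a three-membered ring. The whole change is `CC(C)(C)[S-:4].C1CC1[CH2:2][Br:5]>>CC(C)(C)[S:4][CH2:2]C1CC1.[Br-:5]`. S4-C2 forms. C2-Br5 breaks. Bromide leaves as a free anion, and the product is the thioether `CC(C)(C)SCC1CC1`.

Now the forecast itself. The forecaster reasoned that sulfur would approach the methylene carbon from the side opposite bromine. It reasoned that a soft, polarizable anion and a soft leaving group should be well paired. The forecaster thought the tert-butyl group would hold the attack back only slightly, since the lone pair was pictured on a large atom away from the methyl groups. The ring next to the reacting carbon was expected neither to block the approach nor to slow the step. The forecaster argued that the polar medium should favour the localized charge of the anion over the spread charge at the saddle point, and that this would add something to the barrier. It reasoned that counting from the complex would add something again. From all this it guessed a barrier of the size that it thought usual for a soft anion on a primary bromide. For the geometry, the forecaster pictured both changing bonds stretched to about the same length at the saddle point. The transition state should then be central.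

I go to the calculation, geometry before energy. I commit to the shape of the path at once: the path has a single stage. I take the leaving group next. The starting minimum has C2-Br5 at 2.01 Å at the reactant end of the path. The saddle point has C2-Br5 at 2.41 Å at the transition state. On this length, the forecast of 2.42 Å for C2-Br5 is 0.01 Å longer than the calculated value and counts as a hit.

Now the incoming sulfur. The optimised saddle point shows S4-C2 at 2.89 Å, and the path ends with S4-C2 at 1.84 Å at the product end of the path. The blind forecast of 2.45 Å for S4-C2 at the transition state is 0.44 Å shorter than the calculated value.

Lengths are one gauge. I want a second one, so I fix the terms: by bond order is meant the Wiberg bond order in the IAO basis, by charge the IAO charge, at B3LYP-D3(BJ)/ma-def2-SVP (with p functions on hydrogen). The optimised saddle point then carries a bond order of 0.24 for S4-C2 at the transition state and a bond order of 0.52 for C2-Br5. Set against the product values, S4-C2 has covered 23% of the way to its product bond order, and C2-Br5 has covered 44% of the way to its product bond order. Averaged, the two forming and breaking bonds have made 34% of their change in bond order on average. Where does the saddle point lie along the path? The blind forecast that the transition state would be central does not hold: the saddle point is early.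

How does the charge move? Sulfur goes from S4 with a charge of -0.90 e at the reactant end of the path to S4 with a charge of -0.73 e at the transition state. Bromine goes from Br5 with a charge of -0.17 e at the reactant end of the path to Br5 with a charge of -0.57 e at the transition state. Counted by fragment, partner A has given up 0.21 e of charge at the transition state.

Energies remain. I state the convention once: barriers are counted from the complex of the two partners; the geometries were optimised in that medium too; unless something else is named they are given in electronic energy, in a conductor-like polarizable continuum model of acetonitrile, at ωB97M-V/def2-TZVP//B3LYP-D3(BJ)/ma-def2-SVP (with p functions on hydrogen). What does it cost to bend each partner into shape? The electronic distortion energy of partner A at B3LYP-D3(BJ)/ma-def2-SVP (with p functions on hydrogen) in a conductor-like polarizable continuum model of acetonitrile, 0.0 kcal/mol, is smaller than that of partner B, 10.1 kcal/mol. Against that cost stands an electronic interaction energy of -5.2 kcal/mol between the two distorted partners at the transition state at B3LYP-D3(BJ)/ma-def2-SVP (with p functions on hydrogen) in a conductor-like polarizable continuum model of acetonitrile. Between its end points the step has a reaction energy of -36.9 kcal/mol in electronic energy between the minima at the two ends of the path at ωB97M-V/def2-TZVP//B3LYP-D3(BJ)/ma-def2-SVP (with p functions on hydrogen) in a conductor-like polarizable continuum model of acetonitrile. Counted from the free molecules, the calculation finds a 4.8 kcal/mol barrier in electronic energy above the separated molecules at B3LYP-D3(BJ)/ma-def2-SVP (with p functions on hydrogen) in a conductor-like polarizable continuum model of acetonitrile. The climb that was asked for comes out as a 13.5 kcal/mol barrier in electronic energy above the complex of the two partners at ωB97M-V/def2-TZVP//B3LYP-D3(BJ)/ma-def2-SVP (with p functions on hydrogen) in a conductor-like polarizable continuum model of acetonitrile. For that height, the blind forecast of 13.0 kcal/mol for the barrier in electronic energy above the complex of the two partners at ωB97M-V/def2-TZVP//B3LYP-D3(BJ)/ma-def2-SVP (with p functions on hydrogen) in a conductor-like polarizable continuum model of acetonitrile lies 0.5 kcal/mol under the calculated value and counts as a hit.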